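`CC(C)C[C@@H:6]([C:3]#[CH:8])[O:4][CH:7]=[CH2:1]`

An oxygen atom, a terminal alkyne and an isobutyl group are all attached to one carbon, C6, in the reaction `CC(C)C[C@@H:6]([C:3]#[CH:8])[O:4][CH:7]=[CH2:1]>>CC(C)C[CH:6]=[C:3]=[CH:8][CH2:1][CH:7]=[O:4]`. As drawn, from left to right, this step is a propargyl Claisen-type [3,3]-sigmatropic rearrangement to an allene. The reactant `[CH:8]#[C:3][C@H:6](CC(C)C)[O:4][CH:7]=[CH2:1]` is an ether with two different carbon groups on O4: a vinyl group, made up of C7 and C1, and the propargylic carbon C6. C6 is a stereocentre as drawn and bears one hydrogen. In the alkyne, C3 carries no hydrogen and C8 carries one. In the vinyl group, C7 is bonded to O4 and bears one hydrogen, while C1 is a methylene end with two hydrogens. Neither structure holds a ring as drawn. The reacting atoms are linked in one chain in the order C1, C7, O4, C6, C3, C8, and the two ends of that chain, C1 and C8, are unbonded in the reactant. The isobutyl group stands outside the chain, on C6. One bond forms and one breaks: C1-C8 forms, joining the two chain ends, and O4-C6 breaks, cutting the ether link at the propargylic carbon. At the saddle point the reacting atoms form a ring of six atoms. Four other bonds change order: C7-O4 rises to a double bond, C1-C7 drops to a single bond, C6-C3 rises to a double bond, and C3-C8 drops from a triple to a double bond. New in the product `CC(C)C[CH:6]=[C:3]=[CH:8][CH2:1][CH:7]=[O:4]` are the aldehyde group at C7 and the allene C6, C3, C8, whose ends bear the isobutyl group on C6 and the methylene C1 on C8. On geometries from B3LYP-D3(BJ)/def2-SVP throughout: electronic energies in the gas phase, with barriers from the reactant at its lowest located minimum. The barrier of this step: 28.0 kcal/mol at B3LYP-D3(BJ)/def2-SVP; 26.9 kcal/mol at B3LYP-D3(BJ)/def2-TZVP; the move, -1.1 kcal/mol. Among the 112 steps of its class computed alike the median move is -1.1 kcal/mol; between -1.8 kcal/mol and +0.3 kcal/mol lie eight of ten: this step lies inside that span. What to allow for on a next step of this class computed alike: 1.4 kcal/mol around the barrier at B3LYP-D3(BJ)/def2-SVP with the class's median added, as in eight of ten or more of these steps. For this step too the sum came within the allowance: 26.9 kcal/mol, 0.0 kcal/mol from its barrier at B3LYP-D3(BJ)/def2-TZVP; without the median added the miss is 1.1 kcal/mol; this step is itself among the 112 steps counted.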